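Student: How far along its path does the saddle point of this step lie, and does the step go with the others of its class?

Tutor: Let us start at the reactant end of the path, before any bond has started to change, and take the step as drawn: `CCO[C@@H:8](C)[C:1](=O)[CH:6]=[N+:5]=[N-:9]>>CCO[C@@H:8](C)[CH:6]=[C:1]=O.[N:5]#[N:9]`.

The step drawn here, read from left to right, is a Wolff rearrangement.

On the left stands a single molecule, a diazo ketone. Read it from the ethyl end: an ethoxy group comes along the chain, and its oxygen is joined to C8. C8 is a stereocentre, and it carries that oxygen, a methyl group, one hydrogen and C1. C1 is the carbonyl carbon: it bears the carbonyl oxygen and has two carbon neighbours, C8 and C6. C6 carries one hydrogen and the diazo group, with N5 joined directly to C6 and N9 at the end of the chain. As drawn, N5 has a formal positive charge and N9 a formal negative charge.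

On the right stand two molecules. One is a ketene, in which C6 is doubly bonded to C1 and C1 is doubly bonded to its oxygen. The other is a molecule of nitrogen, made of N5 and N9.

Now compare the two sides, atom by atom. On the left C8 is joined to C1, and on the right it is joined to C6. C8-C1 breaks and C8-C6 forms: the carbon with the ethoxy group, the methyl group and the hydrogen shifts from C1 to the neighbouring C6. C6-N5 breaks in the same step, and the two nitrogen atoms leave as one molecule. C1-C6 rises to a double bond, and N5-N9 rises to a triple bond. That makes one bond that forms, two that break, and two that change in order alone. In the product C6 carries its hydrogen, C8 and C1, and C1 keeps its oxygen. The ethoxy group, the methyl group and the hydrogen all stay on C8 from one end of the path to the other.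

Counted from the minimum at the reactant end of the path, the energies are electronic, at B3LYP-D3(BJ)/def2-SVP in the gas phase; how far a bond has come is measured by the share made of its change in Wiberg bond order from end to end of the path. The step has a barrier of 43.4 kcal/mol and a reaction energy of -23.4 kcal/mol. The saddle point has C8-C6 at 2.27 Å (bond order 0.15), C8-C1 at 1.65 Å (bond order 0.71) and C6-N5 at 2.06 Å (bond order 0.29).

The 90 steps of its class, computed alike, have a median of 40% for how far the three forming and breaking bonds have come at the saddle point, and eight of ten lie between 39% and 41%; here it is 39% on the mean: this step lies at the lower edge of that span, within a point of its end. Cut in two at their median reaction energy, -23.2 kcal/mol, these steps stand so: the more downhill half has its saddle points at a median of 40%, the other half at 40%: within a point of each other: in this class the two halves do not part; this step is of the more downhill half. The 87 classes computed alike, cut in three by their median reaction energies: in the most downhill third (-107.9 kcal/mol to -31.5 kcal/mol) the classes' saddle points lie at a median of 27%, in the middle third at 39%, in the third at the uphill end (-9.5 kcal/mol to +39.7 kcal/mol) at 51%; this step's class, at -23.2 kcal/mol, is of the middle third; for related steps textbooks know this direction, the more downhill the earlier the saddle point, as the Hammond postulate. On a next step of this step's class allow for one point to either side of the class's median: eight of ten or more of its steps lie within that. With the geometries unchanged, a better level, ωB97M-V/def2-TZVP, gives this step a barrier of 36.3 kcal/mol. For steps of this kind ωB97M-V/def2-TZVP puts the reaction energy about 10 kcal/mol lower than B3LYP-D3(BJ)/def2-SVP does, which would make it about -33 kcal/mol for this step. At ωB97M-V/def2-TZVP the median reaction energy for this step's class would be about -33 kcal/mol in place of -23.2 kcal/mol.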